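How high is the barrier of this step, and which of its numbers should I quote?

Let us start with the drawing: `C/[N+:9]([CH2-:8])=[CH:5]/C.C[CH:7]=[CH2:3]>>C[N:9]1[CH2:8][CH2:3][C@H:7](C)[C@@H:5]1C`. On the left, C5 carries a methyl group and is double-bonded to N9, which carries a methyl group of its own and the formal positive charge. C8 is a bare methylene end with the formal negative charge. In the alkene, C7 carries a methyl group and C3 is a methylene end. Two bonds form, C5-C7 and C8-C3, and a ring of five atoms closes. C5-N9 drops to a single bond, and C7-C3 drops to a single bond.

The step drawn here, read from left to right, is a 1,3-dipolar cycloaddition of an azomethine ylide to an alkene.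

The forecaster reasoned that this ylide would be high in energy and very nucleophilic. It expected the gap between ylide donor and alkene acceptor to be narrow. It thought the barrier would need only a little more than the entropic and distortion cost of bringing the two fragments together. The forecaster judged that the reaction should run strongly downhill because two new sigma bonds would replace a pi bond and the weak bonding of the dipole. It expected the two neighbouring methyl groups in the ring to temper this slightly.

All the numbers below belong to one saddle point, the exo transition state, where the reacting atoms form a ring of five atoms. One convention comes first: unless something else is named, an energy here is an electronic energy at ωB97M-V/def2-TZVP on geometries from B3LYP-D3(BJ)/def2-SVP in the gas phase and a barrier is counted from the separated molecules. For the bare electronic energy, the calculation finds a barrier of 3.1 kcal/mol at ωB97M-V/def2-TZVP//B3LYP-D3(BJ)/def2-SVP in the gas phase, in electronic energy, above the separated molecules. On the height of the saddle point, the blind forecast of 9.0 kcal/mol for the barrier in electronic energy above the separated molecules at ωB97M-V/def2-TZVP//B3LYP-D3(BJ)/def2-SVP in the gas phase turned out 5.9 kcal/mol too high.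

Now we change the kind of energy, one term at a time. Zero-point energy is the vibrational energy that a molecule keeps even in its lowest vibrational state. With that term included, the step has a barrier of 5.6 kcal/mol at ωB97M-V/def2-TZVP//B3LYP-D3(BJ)/def2-SVP in the gas phase, in electronic energy with zero-point energy, above the separated molecules. Enthalpy comes next, with a barrier of 4.5 kcal/mol at ωB97M-V/def2-TZVP//B3LYP-D3(BJ)/def2-SVP in the gas phase, in enthalpy, above the separated molecules. Moving on to free energy, the computed value is a barrier of 18.6 kcal/mol at ωB97M-V/def2-TZVP//B3LYP-D3(BJ)/def2-SVP in the gas phase, in free energy (harmonic, 1 atm), above the separated molecules. The treatment of the low modes brings a barrier of 18.5 kcal/mol at ωB97M-V/def2-TZVP//B3LYP-D3(BJ)/def2-SVP in the gas phase, in free energy (low modes after Grimme, 1 atm), above the separated molecules. The standard state is the last choice, and it brings a barrier of 16.7 kcal/mol at ωB97M-V/def2-TZVP//B3LYP-D3(BJ)/def2-SVP in the gas phase, in free energy (harmonic, 1 M), above the separated molecules and a barrier of 16.6 kcal/mol at ωB97M-V/def2-TZVP//B3LYP-D3(BJ)/def2-SVP in the gas phase, in free energy (low modes after Grimme, 1 M), above the separated molecules.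

Then there is the starting point of the count. The two partners also form a complex, a minimum of its own at the reactant end of the path. From there, the calculation has a barrier of 7.1 kcal/mol at ωB97M-V/def2-TZVP//B3LYP-D3(BJ)/def2-SVP in the gas phase, in electronic energy, above the complex of the two partners. In free energy, this same start gives a barrier of 11.0 kcal/mol at ωB97M-V/def2-TZVP//B3LYP-D3(BJ)/def2-SVP in the gas phase, in free energy (harmonic, 1 M), above the complex of the two partners.

Last comes where the step leads. The path ends with a -65.2 kcal/mol reaction energy at ωB97M-V/def2-TZVP//B3LYP-D3(BJ)/def2-SVP in the gas phase, in electronic energy, between the minima at the two ends of the path. The two sides also show a -70.3 kcal/mol reaction energy at ωB97M-V/def2-TZVP//B3LYP-D3(BJ)/def2-SVP in the gas phase, in electronic energy, between the separate, relaxed molecules of the two sides. The blind forecast of -60.0 kcal/mol for the reaction energy in electronic energy between the separate, relaxed molecules of the two sides at ωB97M-V/def2-TZVP//B3LYP-D3(BJ)/def2-SVP in the gas phase turned out 10.3 kcal/mol too high.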